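A forecaster working from this step could see the structures and the bonds that change, but could see no number from the calculation. The step as drawn is `COc1ccc([N:3]=[N+:7]=[N-:9])cc1.O=[N+]([O-])[CH:2]=[CH2:4]>>COc1ccc([N:3]2[N:7]=[N:9][CH2:4][C@H:2]2[N+](=O)[O-])cc1`. The step drawn here, read from left to right, is a 1,3-dipolar cycloaddition of an azide to an alkene. Partner A is `COc1ccc([N:3]=[N+:7]=[N-:9])cc1`, which bears N3, N7 and N9, and partner B is `[CH2:4]=[CH:2][N+](=O)[O-]`, which bears C2 and C4. The drawing shows the aryl ring on N3, the nitro group on C2 and a methylene end at C4, while N9 is the terminal nitrogen of the azide. The new bonds N3-C2 and N9-C4 close a ring of five atoms. C2-C4 drops to a single bond, and so does N3-N7, while the drawn product keeps a double bond between N7 and N9.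

The forecaster reasoned that partner A would act as the nucleophilic partner because the para-methoxy group would feed electron density into the aryl ring and raise the filled orbitals of the azide. It reasoned that the nitro group would pull density out of the alkene and make C4 the most electrophilic site. The forecaster mistook N9 for the softest nucleophilic end of the azide, whose nucleophilic end is in fact the substituted nitrogen, N3. On that mistaken premise, the dominant contact should be N9 reaching toward C4. The forecaster expected N3-C2 to lag because C2 should be less electrophilic and N3 should be tied down by the aryl ring. From this line of thought one would expect N9-C4 to be clearly shorter than N3-C2 at the transition state, with N3-C2 still quite long. The forecaster argued that the good match of the partners should keep the barrier low. It concluded that the transition state would be central.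

The geometry of the saddle point comes first. The optimised structure has an N9-C4 distance of 1.97 Å at the transition state, and the forecast of 2.05 Å for N9-C4 came out 0.08 Å too long, which counts as a hit. At the other end of the forming ring, the computed structure shows an N3-C2 distance of 2.20 Å. The forecast of 2.38 Å for N3-C2 came out 0.18 Å too long. The product end of the path has an N3-C2 distance of 1.43 Å at the product end of the path and an N9-C4 distance of 1.48 Å.

The next question concerns the electronic structure of the saddle point. Charges are IAO charges and bond orders are Wiberg bond orders in the IAO basis, at B3LYP-D3(BJ)/def2-SVP. The two forming bonds appear as N3-C2 with a bond order of 0.29 at the transition state and N9-C4 with a bond order of 0.46. Within the partners stand N3-N7 with a bond order of 1.40, N7-N9 with a bond order of 2.06 and C2-C4 with a bond order of 1.45. How far has each forming bond come? N3-C2 stands at 28% of its change in bond order, and N9-C4 stands at 46% of its change in bond order. On average the two forming bonds stand at 37% of their change in bond order. The blind forecast that the transition state would be central does not hold: the transition state is early. Along the path the bonds change in one stage, and along the path N3-C2 lags behind N9-C4.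

Which frontier orbitals face each other across the two molecules? One pairing sets the HOMO of partner A at -5.8 eV at B3LYP-D3(BJ)/def2-SVP opposite the LUMO of partner B at -2.7 eV at B3LYP-D3(BJ)/def2-SVP. The reverse pairing sets the HOMO of partner B at -8.2 eV at B3LYP-D3(BJ)/def2-SVP opposite the LUMO of partner A at -0.9 eV at B3LYP-D3(BJ)/def2-SVP. The gap from the HOMO of partner B to the LUMO of partner A at B3LYP-D3(BJ)/def2-SVP, 7.3 eV, is larger than the gap from the HOMO of partner A to the LUMO of partner B at B3LYP-D3(BJ)/def2-SVP, 3.1 eV.

Energies come last. Turning to them, unless the sentence names something else, read every energy as electronic energy at PBE0-D3(BJ)/def2-TZVP on geometries from B3LYP-D3(BJ)/def2-SVP in the gas phase and every barrier as measured from the complex of the two partners. What does reaching the geometry of the saddle point cost each molecule? The electronic distortion energy of partner A at B3LYP-D3(BJ)/def2-SVP in the gas phase, 22.6 kcal/mol, is larger than that of partner B, 8.2 kcal/mol. Against this distortion stands an electronic interaction energy of -22.3 kcal/mol between the two distorted partners at the transition state at B3LYP-D3(BJ)/def2-SVP in the gas phase. The path as a whole ends with a -27.3 kcal/mol reaction energy between the minima at the two ends of the path, in electronic energy at PBE0-D3(BJ)/def2-TZVP//B3LYP-D3(BJ)/def2-SVP in the gas phase. The calculation gives a barrier that comes to 8.6 kcal/mol above the separated molecules, in electronic energy at B3LYP-D3(BJ)/def2-SVP in the gas phase. The step itself carries a barrier that comes to 15.9 kcal/mol above the complex of the two partners, in electronic energy at PBE0-D3(BJ)/def2-TZVP//B3LYP-D3(BJ)/def2-SVP in the gas phase. The blind forecast of 13.5 kcal/mol for the barrier in electronic energy above the complex of the two partners at PBE0-D3(BJ)/def2-TZVP//B3LYP-D3(BJ)/def2-SVP in the gas phase came out 2.4 kcal/mol too low.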